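`O=[S@:9](c1ccc(Cl)cc1)[O:8][CH2:3][C:2]#[CH:1]`

Which bonds change in the step below, and what does the calculation say of its barrier? The bond to be made is C1-S9 and the bond to be broken is C3-O8, in the reaction `O=[S@:9](c1ccc(Cl)cc1)[O:8][CH2:3][C:2]#[CH:1]>>O=[S@@:9](c1ccc(Cl)cc1)([CH:1]=[C:2]=[CH2:3])=[O:8]`. The step drawn here, read from left to right, is a [2,3] rearrangement of a propargyl sulfinate to an allenyl sulfone.

The reactant is the sulfinate. S9 carries a doubly bonded oxygen, a chlorophenyl ring with the chlorine para to sulfur, and O8. O8 links S9 to C3, a methylene carbon bonded to C2. C2 is triple-bonded to C1, the alkyne end, which bears one hydrogen. In the product S9 is bonded to C1 and holds O8 as a second doubly bonded oxygen, so O8-S9 rises to a double bond. C2-C3 rises to a double bond as well, and C1-C2, triple in the reactant, is a double bond in the product. The chain C1, C2, C3 is now an allene with C2 at its centre: C1 bears the sulfonyl group and one hydrogen, and C3 is a methylene end with two hydrogens. At the saddle point the reacting atoms C1, C2, C3, O8 and S9 form a ring of five atoms.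

The structures are the gas-phase ones throughout, and a solvent model is laid on them in single-point calculations; barriers are told in electronic energy, at B3LYP-D3(BJ)/def2-SVP; as its zero a barrier has the reactant at its lowest located minimum. This step has a barrier of 32.5 kcal/mol in the gas phase and one of 31.6 kcal/mol in a conductor-like polarizable continuum model of toluene, a shift of -0.9 kcal/mol with the change of medium. Across the 79 steps counted in this class, the same change of medium shifts the barrier by -1.0 kcal/mol in the median, and by -1.6 kcal/mol to -0.7 kcal/mol in eight of ten; this step belongs to those counted and lies within that span. With a further step of the class in view, take 1.0 kcal/mol off the value in the gas phase, and the result estimates that step's barrier in the conductor-like model of toluene; the margin that goes with the estimate is 0.6 kcal/mol, the farthest that the span runs from its median; the margin is as wide as the shift scatters in the class and says nothing of a model's accuracy; more than half of the median shift is margin here (0.6 kcal/mol of 1.0 kcal/mol): the direction carries to a further step, the size much less so. Taking this step as the case, 32.5 kcal/mol less 1.0 kcal/mol is 31.5 kcal/mol, while the conductor-like model of toluene gives 31.6 kcal/mol, so that 0.1 kcal/mol lies between the two, inside the margin; without the 1.0 kcal/mol of the rule the gap is 0.9 kcal/mol.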